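The first reaction is `C=[C:7]=[C:3]=O.C/[CH:12]=[CH:6]\C>>C=[C:7]1[C:3](=O)[CH:6](C)[CH:12]1C`, and the second reaction is `[H]/[C-:2]=[N+:4](C)\N=C(\C)N.[H][H]>>C/C(N)=N/[N:4](C)[CH3:2]`. Which of the two barriers stands higher in electronic energy, that of the ketene closing a ring onto cis butene or that of a hydrogen molecule adding to the charged carbon, and how close do the two stand in free energy?

I read any scheme the same way, by tracking atoms from the left side to the right side, and both of these reward the habit.

The ketene in the first reaction is a short chain, and every link in it is a double bond. It runs from a terminal methylene group through C7 and C3 to the oxygen. The other molecule is cis butene, with a methyl group and one hydrogen on each carbon of its double bond, C6 and C12. Two bonds form: C6-C3 and C12-C7. C6 goes to the carbonyl carbon, and C12 goes to the middle carbon of the chain. C6-C12 drops to a single bond. C3-C7 drops to a single bond as well. The carbon-oxygen double bond at C3 stays as drawn, and so does the double bond from C7 to the terminal methylene group.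

What stands on the right is a cyclobutanone: C3 is bonded to C6, C6 to C12, C12 to C7, and C7 back to C3. The ketene brings the carbonyl, the butene brings the two methyl groups, and the ring is built from two carbons of each. The terminal methylene group stays out of the ring and ends as an exocyclic double bond on C7. That gives two handles on one ring, a ketone right next to an exocyclic alkene, with one methyl group each on C6 and C12. In the calculation the reacting atoms form a ring of four atoms at the transition state.

The second reaction starts from a compound with two formal charges. C2 bears one hydrogen and the negative charge, and it is doubly bonded to N4, which bears the positive charge. N4 also carries a methyl group and a further nitrogen. That nitrogen is doubly bonded to a carbon with a methyl group and an amino group. The other molecule is plain hydrogen, Ha bonded to Hb. Both hydrogens go to one carbon: C2-Ha forms, C2-Hb forms, Ha-Hb breaks and C2-N4 drops to a single bond. C2 began with one hydrogen and ends as a methyl group with three, so N4 holds two methyl groups and the further nitrogen in the product. Neither N4 nor C2 carries a formal charge on the right. The amino group, the carbon it sits on and that carbon's methyl group appear unchanged. At the transition state of the calculation, three of the four named atoms form a ring, and a bond that changes lies outside it.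

Read against each other, the drawings share a few things. In each, two bonds form, and in each a double bond between heavy atoms drops to a single bond. They part in what the new bonds do. In the ketene reaction the new bonds end on four different carbons and build a ring, while in the hydrogen reaction both end on a single carbon and the product is an open chain. Formal charges appear in one drawing alone, on the left side of the second. One product holds a ketone and an alkene in a ring; the other holds two methyl groups on a nitrogen.

Side by side on the page, one or more of the bonds that form or break in the second reaction end at a hydrogen atom, in the first reaction none does; both start from two molecules and end as one; the two are paired because their electronic barriers lie within 5.0 kcal/mol, their heavy atoms within three, they share no molecule and are not of one class.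

Back on the drawings, every atom on the left of each arrow reappears on the right, with nothing split off.

Each barrier is counted from the separated molecules; all stand at ωB97M-V/def2-TZVP on geometries from B3LYP-D3(BJ)/def2-SVP in the gas phase. A frequency calculation at B3LYP-D3(BJ)/def2-SVP gives the zero-point and thermal terms; the temperature is 298.15 K.

The first reaction's barrier in kcal/mol: electronic energy 15.6; with zero-point energy 17.0; enthalpy 16.0; free energy (harmonic, 1 atm) 29.3; free energy (low modes after Grimme, 1 M) 27.4.

The second reaction's barrier in kcal/mol: electronic energy 18.9; with zero-point energy 21.2; enthalpy 19.3; free energy (harmonic, 1 atm) 28.5; free energy (low modes after Grimme, 1 M) 26.4.

From 1 atm to 1 M both free-energy barriers fall by 1.9 kcal/mol at 298.15 K (RT ln 24.46): in each reaction two molecules become one saddle point. Apart from the standard state, the last step moves the first reaction's barrier by about +0.1 and the second's by about -0.1 kcal/mol: the low modes' treatment after Grimme.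

In electronic energy the second reaction's barrier is the higher by 3.3 kcal/mol; in free energy (low modes after Grimme, 1 M) the two lie within 1.0 kcal/mol of each other: the gap has closed to within that mark. Step by step, the first reaction's barrier less the second's changes by -0.9 with zero-point energy, by +0.9 on the way to enthalpy, by +4.1 on the way to free energy and by +0.2 kcal/mol in the last step: together +4.3 kcal/mol, from -3.3 kcal/mol in electronic energy to +1.0 kcal/mol in free energy (low modes after Grimme, 1 M); a plus raises the first reaction's barrier against the second's. Of the four steps the step to free energy moves the gap most; in 42 of every 100 pairs of this kind (a hydrogen at the changing bonds in one reaction alone; both from two molecules to one) chosen as this one is, computed alike, in which one step leads at all, the same step leads; the step to free energy and zero-point energy pull against each other. From enthalpy to free energy (harmonic, 1 atm) the first reaction's barrier shifts by +13.3 and the second reaction's by +9.2 kcal/mol; 4.1 kcal/mol lies between the two steps, and the higher one is the first reaction's. The first reaction: translation +10.7, rotation +4.9, vibrations -2.3 kcal/mol: together the step of +13.3 kcal/mol from enthalpy to free energy (harmonic, 1 atm). The second reaction: translation +8.3, rotation +0.9, vibrations 0.0 kcal/mol: together the step of +9.2 kcal/mol from enthalpy to free energy (harmonic, 1 atm). From the motion of whole molecules (translation and rotation) come 6.4 kcal/mol between the two steps, and 2.3 kcal/mol of that is taken back by the vibrations; the larger of the two differences comes from the motion of whole molecules in 82 of 100 pairs of this kind in which this step leads. In 67 of 100 pairs of this kind the zero-point step is the lower where a hydrogen is among the atoms whose bonds form or break; in this pair it is the other way round; here every pair of the kind is counted, whichever step leads, and only the two zero-point steps are compared.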